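`C/[CH:2]=[CH:3]\[C:8](N)=[CH:9]\C`

A: Four carbons carry the whole change, and at the saddle point the reacting atoms C2, C3, C8 and C9 form a ring of four atoms. The open chain is `C/[CH:2]=[CH:3]\[C:8](N)=[CH:9]\C`, and the product is `C[C@H:2]1[CH:3]=[C:8](N)[C@H:9]1C`.

B: Take me through the bonds as drawn.

A: C9-C2 forms, joining the two ends of the chain of four carbons. C8-C9 drops to a single bond. C8-C3 rises to a double bond. C3-C2 drops to a single bond. The amino group stays on C8, and C2 and C9 each keep a methyl group.

B: So two double bonds go in, and one double bond and one new single bond come out. Where do the geometries come from?

A: The saddle point and the minima on both sides were optimised at B3LYP-D3(BJ)/def2-SVP in the gas phase. The other two levels are single points on those structures.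

B: Then two things are open. How high is the climb to the saddle point? And how much does that height move when the level changes while the structures stay as they are?

A: Before any energy, the convention: energies are given in electronic energy at B3LYP-D3(BJ)/def2-SVP in the gas phase, unless something else is named, and a barrier is counted from the minimum at the reactant end of the path.

B: Shifts before heights, please. Begin with the level that stands next to the geometry's own by name.

A: For that one, set against B3LYP-D3(BJ)/def2-SVP, B3LYP/def2-SVP//B3LYP-D3(BJ)/def2-SVP moves the barrier, counted from the minimum at the reactant end of the path, by 0.9 kcal/mol, which counts as about the same, both in electronic energy in the gas phase.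

B: And the third level, where both parts of the name are different?

A: There, set against B3LYP-D3(BJ)/def2-SVP, M06-2X/def2-TZVP//B3LYP-D3(BJ)/def2-SVP raises the barrier, counted from the minimum at the reactant end of the path, by 2.4 kcal/mol, both in electronic energy in the gas phase.

B: Now the heights themselves, in the same order of levels.

A: For this closure of the chain, with the saddle point and the minima on both sides kept as optimised at B3LYP-D3(BJ)/def2-SVP, the barrier in electronic energy above the minimum at the reactant end of the path in the gas phase comes to 42.8 kcal/mol at B3LYP-D3(BJ)/def2-SVP, 43.7 kcal/mol at B3LYP/def2-SVP and 45.2 kcal/mol at M06-2X/def2-TZVP.

B: What about the energy between the two ends of the path? Start with the geometry's own level.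

A: The calculation gives a 6.7 kcal/mol reaction energy in electronic energy between the minima at the two ends of the path at B3LYP-D3(BJ)/def2-SVP in the gas phase.

B: And the neighbouring level?

A: The single points give a 7.1 kcal/mol reaction energy in electronic energy between the minima at the two ends of the path at B3LYP/def2-SVP//B3LYP-D3(BJ)/def2-SVP in the gas phase.

B: And the remaining level?

A: For that one the calculation gives a 6.2 kcal/mol reaction energy in electronic energy between the minima at the two ends of the path at M06-2X/def2-TZVP//B3LYP-D3(BJ)/def2-SVP in the gas phase.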